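The forecaster in this case had the structures, the bonds that change, the level, the medium and the question asked, and it had no number from the calculation. The reaction under discussion is `CCCc1cccc(-[c:4]2[n:7][s:2][c:9](=O)[o:5]2)c1>>CCCc1cccc([C:4]#[N+:7][S-:2])c1.O=[C:9]=[O:5]`. The step drawn here, read from left to right, is a loss of carbon dioxide from a 1,3,4-oxathiazol-2-one to a nitrile sulfide. The ring of `CCCc1cccc(-[c:4]2[n:7][s:2][c:9](=O)[o:5]2)c1` has five members. It runs from C4 through N7, S2 and C9 to O5 and closes back on C4. C9 bears a carbonyl oxygen, and C4 bears the aryl group with its propyl substituent in the meta position. Two bonds break, C4-O5 and S2-C9. C9 departs with O5 and the carbonyl oxygen as `O=C=O`, and C4, N7 and S2 remain in `CCCc1cccc(C#[N+][S-])c1`.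

From these structures the forecaster reasoned that the release of so stable a small molecule would favour the step and that the high energy of the nitrile sulfide would oppose it. The forecaster judged that splitting one molecule into two should ease the barrier somewhat, and that the step should still need heating. The forecaster expected the two ring bonds to break unevenly. The forecaster pictured C4-O5 as a short and fairly strong bond whose carbon should gain triple-bond character to N7. The forecaster argued that the longer and softer bond to sulfur should be the more advanced, since sulfur should readily take up the negative charge of the forming sulfide end. It expected both ring bonds to be stretched at the transition state, with the dipole and the carbon dioxide still short of linear. It concluded that the transition state should lie in the middle of the path.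

The energies of the step come first. Barriers are counted from the minimum at the reactant end of the path; unless something else is named they are given in free energy (low modes after Grimme, 1 atm), in the gas phase, at ωB97M-V/def2-TZVP//B3LYP-D3(BJ)/def2-SVP. The calculation separates the two ends of the path by a 12.7 kcal/mol reaction energy in free energy (low modes after Grimme, 1 atm) between the minima at the two ends of the path at ωB97M-V/def2-TZVP//B3LYP-D3(BJ)/def2-SVP in the gas phase. For the climb to the saddle point it gives a barrier of 38.1 kcal/mol in free energy (low modes after Grimme, 1 atm) above the minimum at the reactant end of the path at ωB97M-V/def2-TZVP//B3LYP-D3(BJ)/def2-SVP in the gas phase. The blind forecast of 31.0 kcal/mol for the barrier in free energy (low modes after Grimme, 1 atm) above the minimum at the reactant end of the path at ωB97M-V/def2-TZVP//B3LYP-D3(BJ)/def2-SVP in the gas phase came out 7.1 kcal/mol too low.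

The geometry comes next, beginning with the bond to the ring oxygen. The optimised reactant has C4-O5 at 1.37 Å at the reactant end of the path, and the optimised saddle point has C4-O5 at 2.05 Å at the transition state. The forecast of 1.90 Å for C4-O5 came out 0.15 Å too short, which counts as a hit. On the sulfur side of the ring, the reactant has S2-C9 at 1.79 Å at the reactant end of the path, and the saddle point has S2-C9 at 2.19 Å at the transition state. The forecast of 2.35 Å for S2-C9 came out 0.16 Å too long.

Lengths alone leave open how far each bond has travelled, and bond orders serve as the measure here. The bond orders are of Wiberg's kind, in the IAO basis and the charges are IAO charges, at B3LYP-D3(BJ)/def2-SVP. The saddle point carries C4-O5 with a bond order of 0.27 at the transition state and S2-C9 with a bond order of 0.53. It also carries C4-N7 with a bond order of 2.22 and C9-O5 with a bond order of 1.54. C4-O5 has covered 74% of the way to its product bond order, and S2-C9 has covered 50% of the way to its product bond order. The forecaster's guess that the bond to sulfur would be the more advanced does not hold. The two breaking bonds have made 62% of their change in bond order on average. As for where the saddle point lies on the path, the blind forecast that the transition state would be central does not hold: the saddle point is late.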